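The azide `N#CC[N:5]=[N+:9]=[N-:1]` carries a cyanomethyl group on N5, while its other end, N1, bears no substituent and the central N9 holds the formal positive charge. The alkene `[CH2:4]=[C:8](C)C` has two methyl groups on C8 and two hydrogens on C4. In the product `C[C:8]1(C)[CH2:4][N:5](CC#N)[N:9]=[N:1]1` a five-membered ring contains all five of these atoms. N5-C4 forms and N1-C8 forms, and C4-C8 and N5-N9 each drop to a single bond.

From the structures the forecaster reasoned that both new bonds close in one pass. The forecaster argued that the methyl groups raise the highest occupied orbital of the alkene, and that the cyano group pulls density out of the dipole and so improves the orbital match. It thought, all the same, that an alkyl azide and an unactivated alkene should be sluggish partners, and that turning C8 into a quaternary centre should add to the cost at the saddle point. For the reaction energy, the forecaster reasoned that one carbon-carbon pi bond and the cumulated pi system of the azide are traded for two sigma bonds to nitrogen and a ring nitrogen-nitrogen double bond. It expected a clear release of energy, tempered by the lost stabilisation of the azide and by the gem-dimethyl carbon.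

The convention comes before any energy: what follows is electronic energy at ωB97M-V/def2-TZVP on geometries from B3LYP-D3(BJ)/def2-SVP in the gas phase wherever nothing else is named, with each barrier counted from the separated molecules. The saddle point, in which the reacting atoms form a ring of five atoms, has a barrier in electronic energy above the separated molecules at ωB97M-V/def2-TZVP//B3LYP-D3(BJ)/def2-SVP in the gas phase that comes to 19.4 kcal/mol. The blind forecast of 23.0 kcal/mol for the barrier in electronic energy above the separated molecules at ωB97M-V/def2-TZVP//B3LYP-D3(BJ)/def2-SVP in the gas phase came out 3.6 kcal/mol too high. The two sides of the equation are linked by a -35.1 kcal/mol reaction energy in electronic energy between the separate, relaxed molecules of the two sides at ωB97M-V/def2-TZVP//B3LYP-D3(BJ)/def2-SVP in the gas phase. On the energy of reaction, the blind forecast of -25.0 kcal/mol for the reaction energy in electronic energy between the separate, relaxed molecules of the two sides at ωB97M-V/def2-TZVP//B3LYP-D3(BJ)/def2-SVP in the gas phase came out 10.1 kcal/mol too high.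

The same saddle point can be quoted in other kinds of energy. With the vibrational ground state included, the calculation gives a barrier in electronic energy with zero-point energy above the separated molecules at ωB97M-V/def2-TZVP//B3LYP-D3(BJ)/def2-SVP in the gas phase that comes to 20.6 kcal/mol. Next comes a barrier in enthalpy above the separated molecules at ωB97M-V/def2-TZVP//B3LYP-D3(BJ)/def2-SVP in the gas phase that comes to 20.0 kcal/mol. The harmonic treatment leads to a barrier in free energy (harmonic, 1 atm) above the separated molecules at ωB97M-V/def2-TZVP//B3LYP-D3(BJ)/def2-SVP in the gas phase that comes to 32.8 kcal/mol. As for the step between these kinds, going from electronic energy to free energy (harmonic, 1 atm) at B3LYP-D3(BJ)/def2-SVP in the gas phase raises the barrier, counted from the separated molecules, by 13.3 kcal/mol. Treating the low modes differently yields a barrier in free energy (low modes after Grimme, 1 atm) above the separated molecules at ωB97M-V/def2-TZVP//B3LYP-D3(BJ)/def2-SVP in the gas phase that comes to 33.3 kcal/mol. The standard state of a free energy for a dissolved species is a fixed concentration of one mole per litre in place of a fixed gas pressure. With that reference the optimised structures have a barrier in free energy (low modes after Grimme, 1 M) above the separated molecules at ωB97M-V/def2-TZVP//B3LYP-D3(BJ)/def2-SVP in the gas phase that comes to 31.4 kcal/mol.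

The geometries can also be kept and the level changed: the barrier in electronic energy above the separated molecules in the gas phase, always with the saddle point and the minima on both sides as optimised at B3LYP-D3(BJ)/def2-SVP, comes to 13.2 kcal/mol at B3LYP-D3(BJ)/def2-SVP, 17.1 kcal/mol at B3LYP-D3(BJ)/def2-TZVP, 18.1 kcal/mol at M06-2X/6-311+G(d,p), 16.7 kcal/mol at PBE0-D3(BJ)/def2-TZVP and 19.4 kcal/mol at ωB97M-V/def2-TZVP. Against the level of the geometry itself, in electronic energy in the gas phase, the change from B3LYP-D3(BJ)/def2-SVP to B3LYP-D3(BJ)/def2-TZVP//B3LYP-D3(BJ)/def2-SVP raises the barrier, counted from the separated molecules, by 3.9 kcal/mol. A continuum medium is the remaining variable. For acetonitrile, going from the gas phase to a conductor-like polarizable continuum model of acetonitrile at B3LYP-D3(BJ)/def2-SVP, in electronic energy, raises the barrier, counted from the separated molecules, by 1.8 kcal/mol, whereas going from the gas phase to the SMD (solvation model based on density) continuum model of acetonitrile at B3LYP-D3(BJ)/def2-SVP, in electronic energy, moves the barrier, counted from the separated molecules, by 0.5 kcal/mol, which counts as about the same. For toluene, going from the gas phase to a conductor-like polarizable continuum model of toluene at B3LYP-D3(BJ)/def2-SVP, in electronic energy, raises the barrier, counted from the separated molecules, by 1.1 kcal/mol, and going from the gas phase to the SMD (solvation model based on density) continuum model of toluene at B3LYP-D3(BJ)/def2-SVP, in electronic energy, moves the barrier, counted from the separated molecules, by 0.4 kcal/mol, which counts as about the same.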